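Across `COC(OC)[C@@:4]1([Se@@:3](C)=[O:5])CC[CH2:1]1>>COC(OC)[C:4]1=[CH:1]CC1.C[Se:3][OH:5]`, H1-O5 forms. H1-C1 breaks. C4-Se3 breaks. As drawn, from left to right, this step is a selenoxide syn elimination. The reactant `COC(OC)C1([Se@@](C)=O)CCC1` is built on a cyclobutane, a saturated ring of four carbons. One ring carbon, C4, bears two substituents: the selenium atom Se3 and a dimethoxymethyl group, whose central carbon holds two methoxy groups and one hydrogen. Se3 carries a methyl group and the oxygen O5, drawn doubly bonded to it, and is a stereocentre as drawn. C1 is a ring methylene joined directly to C4, and H1 is one of its two hydrogens. H1 passes from C1 to O5, and the break of C4-Se3 takes the selenium group off the ring. C1-C4 rises to a double bond, and Se3-O5 drops to a single bond. One product, `COC(OC)[C:4]1=[CH:1]CC1`, is a cyclobutene with the dimethoxymethyl group on the alkene carbon C4, and C1 bears one hydrogen. The other product, `C[Se:3][OH:5]`, has O5 as a hydroxyl oxygen on Se3, which also bears the methyl group. As its zero a barrier has the reactant at its lowest located minimum; no structure was relaxed in a solvent model: each such model acts on the gas-phase geometries as they are; one level serves throughout, B3LYP-D3(BJ)/def2-SVP, and the energies are electronic. From the gas phase to a conductor-like polarizable continuum model of toluene this step's barrier goes from 19.5 kcal/mol to 21.2 kcal/mol: the change of medium shifts the barrier by +1.7 kcal/mol. Taking the 134 counted steps of the class together, this change of medium moves the barrier by +1.1 kcal/mol in the median; +0.4 kcal/mol to +1.5 kcal/mol covers eight of ten steps; this step, itself counted, lies above that span. Should a further step of the class come up, the class's rule gives that step's barrier in the conductor-like model of toluene as the one in the gas phase plus 1.1 kcal/mol, the margin being 0.7 kcal/mol, the farthest that the span runs from its median; what the margin covers is the shift's spread among the counted steps, not a model's error; with 0.7 kcal/mol of margin on 1.1 kcal/mol, eight cases of ten share the sign of the shift, while its size runs from +0.4 kcal/mol to +1.5 kcal/mol. Worked through for this step, 19.5 kcal/mol plus 1.1 kcal/mol equals 20.6 kcal/mol, while the conductor-like model of toluene gives 21.2 kcal/mol; the two lie 0.6 kcal/mol apart, inside the margin; without the 1.1 kcal/mol of the rule the gap is 1.7 kcal/mol; the margin goes by the span's longer side, so a step past the end that lies nearer the median may still be inside it. With the geometries unchanged, a better level, ωB97M-V/def2-TZVP, gives this step a gas-phase barrier of 29.0 kcal/mol.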